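`CO[C:2]1=[C:5](C)[CH2:3][S:1](=O)(=O)[CH2:7]1>>CO[C:2]([C:5](C)=[CH2:3])=[CH2:7].O=[S:1]=O`

`CC(=O)N(C)[C:2]1=[C:5](C)[CH2:3][S:1](=O)(=O)[CH2:7]1>>CC(=O)N(C)[C:2]([C:5](C)=[CH2:3])=[CH2:7].O=[S:1]=O`

One class holds both reactions shown: taken from left to right as drawn, either one is a cheletropic loss of sulfur dioxide from a 3-sulfolene to a diene.

Common to the methoxy member and the acetyl(methyl)amino member is a left-hand side of one molecule, built on a five-membered ring of one sulfur atom and four carbon atoms, and a right-hand side of two molecules. In each left-hand molecule, S1 carries two oxygen atoms and C5 carries a methyl group. Each right-hand side holds sulfur dioxide, which contains S1, and an open-chain diene, which contains C3, C5, C2 and C7. Gone from the right-hand side are the bonds C3-S1 and C7-S1. No pair of atoms unbonded on the left-hand side is bonded on the right-hand side. C3-C5 and C2-C7, single on the left-hand side, are double on the right-hand side, and C5-C2, double on the left-hand side, is single on the right-hand side. The one group changed is the methoxy group of the methoxy member, which becomes the acetyl(methyl)amino group of the acetyl(methyl)amino member. On both sides of each reaction this group stands on C2, itself an atom whose bonds change. C5 and C7, its neighbours, are such atoms as well. On the left-hand side, S1 and C3 each lie two bonds from C2.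

Which member has the lower, that is the more negative, reaction energy is said only for differences above 1.0 kcal/mol; for both members the reaction energy is taken between the separate, relaxed molecules of the two sides, right-hand side less left-hand side; reactants and products keep the structures optimised at B3LYP-D3(BJ)/def2-SVP, where their harmonic frequencies are computed as well; what is compared throughout is the reaction energy at B3LYP-D3(BJ)/def2-SVP in the gas phase; in the free energies the temperature is 298.15 K and each molecule is an ideal gas at 1 atm; where one molecule becomes two, vibration is traded for the free motion of a further molecule, and the entropy so gained puts the reaction energy in free energy below the electronic one.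

The methoxy member has a reaction energy of 5.0 kcal/mol in electronic energy, the acetyl(methyl)amino member one of 10.2 kcal/mol; the two differ by 5.2 kcal/mol, with the methoxy member the lower.

The methoxy member's reaction energy in free energy amounts to -10.2 kcal/mol, the acetyl(methyl)amino member's to -6.4 kcal/mol, so that the methoxy member lies 3.8 kcal/mol lower.

The difference, the acetyl(methyl)amino member's reaction energy less the methoxy member's, is what a formal exchange would cost or give: the acetyl(methyl)amino member's reaction forwards together with the methoxy member's backwards.

Between electronic energy and free energy the shifts in reaction energy are -15.2 kcal/mol for the methoxy member, -16.6 kcal/mol for the acetyl(methyl)amino member; the difference reads +5.2 kcal/mol in electronic energy and +3.8 kcal/mol in free energy and so changes by 1.4 kcal/mol.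

In this class, where 365 pairs of 285 reactions are counted, this change of the kind of energy shifts a reaction energy by 16.4 kcal/mol and the difference within a pair by 0.4 kcal/mol, median sizes; in eight pairs out of ten the difference changes by at most 0.8 kcal/mol; ranking is possible in electronic energy for 269 pairs: in free energy the ranking comes out the same in 248, opposite in none, too close to call in 21; that count includes this pair.

In the case of one more pair from this class, the difference in electronic energy is kept as the estimate in free energy, with 0.8 kcal/mol either way covering eight cases out of ten; in 248 of the 269 ranked pairs the lower member stays the same; one reaction energy alone shifts by 16.4 kcal/mol in the median, at least double the 0.4 kcal/mol of a difference; the 0.8 kcal/mol reflects how the differences scatter, not how accurate the harmonic treatment is.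

The rule, applied to this pair, misses by 1.4 kcal/mol, outside the 0.8 kcal/mol allowed; the methoxy member stays the lower member, in electronic energy and in free energy.

How often such an estimate holds was counted on some computed cases of the class; for further cases it may hold less often.

Oxidised sulfur needs a larger basis than def2-SVP. The electronic reaction energies are better taken from ωB97M-V/def2-TZVP, which on the same geometries gives +14.5 kcal/mol for the methoxy member and +18.3 kcal/mol for the acetyl(methyl)amino member.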